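In `[CH:4]#[N+:5][O-:6].CN(C)C(=O)[C:3]#[N:7]>>CN(C)C(=O)[c:3]1[o:6][n:5][cH:4][n:7]1` two bonds have to be made, C4-N7 and O6-C3, and none is drawn as breaking. C4 and O6 are the two ends of the dipole, with N5 between them. C3 and N7 are the two ends of the cyano group, and C3 keeps its dimethylamide group. The drawn product holds a ring of five atoms: C3, O6, N5, C4 and N7. As drawn, from left to right, this step is a 1,3-dipolar cycloaddition of a nitrile oxide to a nitrile.

How high is the saddle point on the way to that ring? And how many different numbers can that one saddle point be quoted as?

To fix a starting place, energies are given in electronic energy at ωB97M-V/def2-TZVP//B3LYP-D3(BJ)/def2-SVP in the gas phase, unless something else is named, and a barrier is counted from the separated molecules. The calculation finds a barrier of 14.2 kcal/mol in electronic energy above the separated molecules at ωB97M-V/def2-TZVP//B3LYP-D3(BJ)/def2-SVP in the gas phase.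

The kinds of energy can now be taken one by one. Zero-point energy is the next term, and with it the step has a barrier of 15.4 kcal/mol in electronic energy with zero-point energy above the separated molecules at ωB97M-V/def2-TZVP//B3LYP-D3(BJ)/def2-SVP in the gas phase. Enthalpy comes next, with a barrier of 14.5 kcal/mol in enthalpy above the separated molecules at ωB97M-V/def2-TZVP//B3LYP-D3(BJ)/def2-SVP in the gas phase. The harmonic treatment of free energy gives a barrier of 26.0 kcal/mol in free energy (harmonic, 1 atm) above the separated molecules at ωB97M-V/def2-TZVP//B3LYP-D3(BJ)/def2-SVP in the gas phase.

The treatment of low modes after Grimme gives each vibration an entropy between that of a harmonic oscillator and that of a free rotor, closer to the rotor the softer the vibration, while zero-point energy and enthalpy stay harmonic. With that treatment the step has a barrier of 26.6 kcal/mol in free energy (low modes after Grimme, 1 atm) above the separated molecules at ωB97M-V/def2-TZVP//B3LYP-D3(BJ)/def2-SVP in the gas phase.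

The standard state is the remaining choice. The harmonic treatment then gives a barrier of 24.1 kcal/mol in free energy (harmonic, 1 M) above the separated molecules at ωB97M-V/def2-TZVP//B3LYP-D3(BJ)/def2-SVP in the gas phase. The treatment after Grimme gives a barrier of 24.7 kcal/mol in free energy (low modes after Grimme, 1 M) above the separated molecules at ωB97M-V/def2-TZVP//B3LYP-D3(BJ)/def2-SVP in the gas phase.

What do other levels make of the same geometries? Side by side, the barrier in electronic energy above the separated molecules in the gas phase, always with the saddle point and the minima on both sides as optimised at B3LYP-D3(BJ)/def2-SVP, comes to 10.3 kcal/mol at B3LYP-D3(BJ)/def2-SVP, 13.2 kcal/mol at B3LYP/6-31G(d), 16.7 kcal/mol at M06-2X/def2-TZVP, 11.8 kcal/mol at PBE0-D3(BJ)/def2-TZVP and 14.2 kcal/mol at ωB97M-V/def2-TZVP. Pair by pair, set against B3LYP-D3(BJ)/def2-SVP, B3LYP/6-31G(d)//B3LYP-D3(BJ)/def2-SVP raises the barrier, counted from the separated molecules, by 2.9 kcal/mol, both in electronic energy in the gas phase. Next, set against B3LYP-D3(BJ)/def2-SVP, M06-2X/def2-TZVP//B3LYP-D3(BJ)/def2-SVP raises the barrier, counted from the separated molecules, by 6.4 kcal/mol, both in electronic energy in the gas phase. Finally, set against B3LYP-D3(BJ)/def2-SVP, PBE0-D3(BJ)/def2-TZVP//B3LYP-D3(BJ)/def2-SVP raises the barrier, counted from the separated molecules, by 1.5 kcal/mol, both in electronic energy in the gas phase.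

What does a surrounding continuum do to this saddle point? With the first solvent model, going from the gas phase to a conductor-like polarizable continuum model of acetonitrile at B3LYP-D3(BJ)/def2-SVP, in electronic energy, raises the barrier, counted from the separated molecules, by 3.3 kcal/mol. With the second, going from the gas phase to the SMD (solvation model based on density) continuum model of acetonitrile at B3LYP-D3(BJ)/def2-SVP, in electronic energy, raises the barrier, counted from the separated molecules, by 1.8 kcal/mol. For the other solvent, going from the gas phase to a conductor-like polarizable continuum model of toluene at B3LYP-D3(BJ)/def2-SVP, in electronic energy, raises the barrier, counted from the separated molecules, by 1.8 kcal/mol. With its second model, going from the gas phase to the SMD (solvation model based on density) continuum model of toluene at B3LYP-D3(BJ)/def2-SVP, in electronic energy, moves the barrier, counted from the separated molecules, by 0.5 kcal/mol, which counts as about the same.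

Where does the step lead?

The path shows a reaction energy of -45.5 kcal/mol in electronic energy between the minima at the two ends of the path at B3LYP-D3(BJ)/def2-SVP in the gas phase.

The step has a reaction energy of -51.1 kcal/mol in electronic energy between the minima at the two ends of the path at ωB97M-V/def2-TZVP//B3LYP-D3(BJ)/def2-SVP in the gas phase.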